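The bonds to make and break, read off `N[N:4](N)/[N:3]=[CH:9]\[O:2][CH3:6]>>N[N+:4](N)(/[N:3]=[CH:9]\[O-:2])[CH3:6]`: C6-N4 is the new bond, and C6-O2 is the one lost. What changes in this step is this: a carbon-nitrogen bond forms and a carbon-oxygen bond breaks; the class of this step holds steps that start from one molecule, taken from two public data sets and computed anew, that share one pattern of such changes with it. The sorting looks at the changing bonds and at which of them share an atom, at nothing beyond in the molecule; the members hold up to 10 non-hydrogen atoms.

Notes on the reactant. It is one neutral molecule with seven non-hydrogen atoms, no ring and no formal charge. C6 is a methyl carbon, and its one bond to a heavy atom goes to O2, giving a methoxy group on C9. O2 has two neighbours, C6 and C9. C9 carries one hydrogen and a double bond to N3. N3 has a single bond to N4, and N4 carries two amino groups, which gives the molecule four nitrogens in all, three of them bonded directly to N4 and none bearing a charge. The atom that takes up C6 is therefore N4, and the atom that gives it up is O2; these two stand at the ends of the chain O2, C9, N3, N4.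

In the product, N4 has four neighbours, with the methyl group as the new one, and bears a formal plus charge. O2 is bonded to C9 alone and bears a formal minus charge. Both charges stand in the one molecule, which stays neutral overall.

In this class one molecule passes through the saddle point; level, geometries and harmonic frequencies: B3LYP-D3(BJ)/def2-SVP, gas phase; both barriers count from the minimum at the reactant end of the path. A barrier with zero-point energy is the electronic barrier plus the change in the energy that vibrations retain at absolute zero. -1.7 kcal/mol: that is the correction of this step, whose barrier is 43.4 kcal/mol in electronic energy and 41.7 kcal/mol with zero-point energy. Four in five of 111 counted steps of the class show a correction from -2.2 kcal/mol to -1.4 kcal/mol, median -1.9 kcal/mol; this step's correction lies inside that range. With 1.9 kcal/mol taken off, the electronic barrier met the barrier with zero-point energy within 0.5 kcal/mol in at least four of five counted steps; the same serves for a further step of the class. What the median correction gives here, 41.5 kcal/mol, misses the computed 41.7 kcal/mol by 0.2 kcal/mol: inside the margin.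

How often such an estimate holds was counted on some computed cases of the class; for further cases it may hold less often.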